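`Clc1cccc([N:7]=[N+:5]=[N-:4])c1.N#C[C:1](C#N)=[CH2:8]`

In the reaction as drawn, two cyano groups sit on C1 of the alkene, the methylene end C8 next to it carries two hydrogens, and an aryl ring sits on N7 of the azide: `Clc1cccc([N:7]=[N+:5]=[N-:4])c1.N#C[C:1](C#N)=[CH2:8]>>N#C[C:1]1(C#N)[N:4]=[N:5][N:7](c2cccc(Cl)c2)[CH2:8]1`. As drawn, from left to right, this step is a 1,3-dipolar cycloaddition of an azide to an alkene. The left side has two separate molecules. The azide is a chain of three nitrogens, N7, N5 and N4, with the aryl ring on N7 at one end and no substituent on N4 at the other. As drawn, N5 carries a plus charge and N4 a minus charge. The aryl ring is a benzene ring with one chlorine, placed meta to the azide. The alkene has four carbons: C1, C8 and the two cyano carbons. A double bond joins C1 and C8. The right side has one molecule, holding every atom of both reactants. N7 forms a new bond to C8, and N4 forms a new bond to C1. C8-C1 drops to a single bond, and so does N5-N7. A five-membered ring closes, made of three nitrogens and two carbons, in the order C1, N4, N5, N7, C8. The nitrogen with the aryl ring is bonded to the methylene carbon, and the nitrogen at the bare end of the chain is bonded to the carbon with the two cyano groups. The product is drawn with no formal charges. Electronic energies in the gas phase are used throughout; each reaction energy is taken between the separate, relaxed molecules of the two sides; one set of geometries, optimised at B3LYP-D3(BJ)/def2-SVP, serves both levels. At B3LYP-D3(BJ)/def2-SVP this step's reaction energy is -16.5 kcal/mol; at B3LYP-D3(BJ)/def2-TZVP it is -10.5 kcal/mol: a shift of +6.0 kcal/mol. Over 636 counted steps of this class, the shift has its median at +6.8 kcal/mol; +6.1 kcal/mol to +8.1 kcal/mol holds eight of ten; this step, one of those counted, lies under that span. As to a further step of the class, the class's rule gives its reaction energy at B3LYP-D3(BJ)/def2-TZVP as the one at B3LYP-D3(BJ)/def2-SVP plus 6.8 kcal/mol, usually to within 1.3 kcal/mol, that span's farthest reach from its median; such a margin covers the move from one level to the other and says nothing of the error left at the second. On this step: -16.5 kcal/mol plus 6.8 kcal/mol gives -9.7 kcal/mol, against -10.5 kcal/mol at B3LYP-D3(BJ)/def2-TZVP, 0.8 kcal/mol away, inside the margin; since the margin is the span's longer side, a step beyond the end nearer the median can still lie inside it.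

How often such an estimate holds was counted on some computed cases of the class; for further cases it may hold less often.

On the same geometries the more reliable ωB97M-V/def2-TZVP gives this step a reaction energy of -20.3 kcal/mol.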